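`[BH3-:1][NH3+:8].N#CC/[N:2]=[CH:5]/c1ccccc1>>[BH2:1][NH2:8].N#CC[NH:2][CH2:5]c1ccccc1`

`[BH3-:1][NH3+:8].c1ccc(/[CH:5]=[N:2]/c2ncco2)cc1>>[BH2:1][NH2:8].c1ccc([CH2:5][NH:2]c2ncco2)cc1`

Each of the two reactions drawn here, read from left to right, is a transfer of two hydrogens from an amine borane to an imine.

In the cyanomethyl member and in the oxazol-2-yl member alike, the amine borane is one and the same molecule: boron B1 bears three hydrogens, among them H1, and nitrogen N8 bears three, among them H8, with a formal negative charge on B1 and a formal positive charge on N8. The imines share their reacting unit: C5 is double-bonded to N2, and C5 carries one hydrogen and a phenyl ring. The bond changes are the same in both members. H8-N8 breaks and H8-N2 forms, which moves H8 from N8 to N2. B1-H1 breaks and H1-C5 forms, which moves H1 from B1 to C5. C5-N2 drops to a single bond. The one group that is changed stands directly on N2, an atom that gains a bond, and one bond away from C5. In the cyanomethyl member it is a methylene carbon bearing a cyano group. The oxazol-2-yl group is a five-membered ring of three carbons, one oxygen and one nitrogen. In the oxazol-2-yl member, the ring carbon between that oxygen and that nitrogen is bonded to N2. Each reaction gives two products. One is the same in both members: B1 and N8 remain bonded, each with two hydrogens. The other is a secondary amine: N2 bears the former H8, the varied group and C5, and C5 bears the former H1, its original hydrogen and the phenyl ring.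

No lower barrier is named where the two lie within 1.0 kcal/mol; both levels are asked on one set of geometries, optimised at B3LYP-D3(BJ)/def2-SVP; the barriers are told in electronic energy, in the gas phase; the two barriers have one kind of zero: the separated molecules.

The cyanomethyl member comes to a barrier of 9.5 kcal/mol at M06-2X/def2-TZVP, the oxazol-2-yl member to one of 7.8 kcal/mol; the oxazol-2-yl member's is the lower by 1.7 kcal/mol.

The cyanomethyl member's barrier stands at 11.4 kcal/mol and the oxazol-2-yl member's at 8.6 kcal/mol at ωB97M-V/def2-TZVP; the gap is 2.8 kcal/mol, and the lower barrier is the oxazol-2-yl member's.

The barriers move by +1.9 kcal/mol for the cyanomethyl member and by +0.8 kcal/mol for the oxazol-2-yl member between M06-2X/def2-TZVP and ωB97M-V/def2-TZVP; the gap, the oxazol-2-yl member's barrier less the cyanomethyl member's, goes from -1.7 kcal/mol to -2.8 kcal/mol: a move of 1.1 kcal/mol.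

Across 148 counted pairs of 122 reactions in this class, a barrier's move has a median size of 1.8 kcal/mol, a gap's move one of 0.3 kcal/mol, and eight of ten gaps move by no more than 0.6 kcal/mol; counted over the 90 pairs whose gap is called at M06-2X/def2-TZVP: the same order at ωB97M-V/def2-TZVP in 80, the other order in none, too close to call in 10; the count holds this pair too.

As for a further pair of this class, the gap at ωB97M-V/def2-TZVP is estimated as the gap at M06-2X/def2-TZVP, plus or minus 0.6 kcal/mol in eight cases of ten; against a gap's 0.3 kcal/mol, a barrier's own median move is 1.8 kcal/mol: twice as much or more; these numbers leave aside how near either level comes to the truth.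

This pair's own move of the gap, 1.1 kcal/mol, lies beyond the 0.6 kcal/mol of eight in ten; and the order stands: the lower barrier is the oxazol-2-yl member's at M06-2X/def2-TZVP and at ωB97M-V/def2-TZVP.

How often such an estimate holds was counted on some computed cases of the class; for further cases it may hold less often.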